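Which groups sit on the reacting atoms of `C[c:3]1[n:6][n:10][cH:7][n:9][n:1]1.CC(C)(C)[C:11]#[CH:5]>>CC(C)(C)[C:11]1=[CH:5][C@@:3]2(C)[N:6]=[N:10][C@@H:7]1[N:9]=[N:1]2`? In the ring, a methyl group sits on C3 and a hydrogen on C7. On the alkyne, a tert-butyl group sits on C11 and a hydrogen on C5.

The step drawn here, read from left to right, is a Diels-Alder reaction of an azine with an alkyne.

What is each molecule? `C[c:3]1[n:6][n:10][cH:7][n:9][n:1]1` is a six-membered ring of four nitrogens and two carbons, its atoms running C3, N6, N10, C7, N9, N1. `[CH:5]#[C:11]C(C)(C)C` is a terminal alkyne, with C5-C11 as its triple bond. `CC(C)(C)[C:11]1=[CH:5][C@:3]2(C)[N:1]=[N:9][C@H:7]1[N:10]=[N:6]2` is one bicyclic molecule: C3 and C7 are its bridgeheads, and three two-atom bridges join them, C5-C11, N6-N10 and N1-N9.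

Which bonds are new on the product side? C3-C5 forms and C7-C11 forms. The methyl-bearing C3 is bonded to the hydrogen-bearing C5, and the hydrogen-bearing C7 to the tert-butyl-bearing C11.

Which bonds are gone, and which change? No pair of atoms bonded on the reactant side stands unbonded on the product side. C5-C11 is a double bond on the product side. C3-N1, C3-N6, N9-C7 and N10-C7 each drop to a single bond. N1-N9 and N6-N10 each rise to a double bond.

The class is one in which two molecules become one; both reaction energies are taken between the separate, relaxed molecules of the two sides, the reactant side's energy being taken off the product side's; the level is B3LYP-D3(BJ)/def2-SVP in the gas phase, for geometries and harmonic frequencies too.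

The electronic reaction energy of this step, -40.6 kcal/mol, becomes -37.0 kcal/mol with zero-point energy: the correction amounts to +3.6 kcal/mol.

Every vibration keeps some energy even at absolute zero, its zero-point energy, and the correction is the change of that energy; one molecule made from two has more vibrations than the two had together.

Leaving the class aside and counting all 30,156 computed steps in which two molecules become one, none larger than 28 non-hydrogen atoms, the median correction is +4.5 kcal/mol, four in five from +3.4 kcal/mol to +5.6 kcal/mol; a step of an unknown class can go by the rule by the count of molecules: add 4.5 kcal/mol to its electronic reaction energy, with a margin of 1.1 kcal/mol. That count is mostly of cycloadditions, though, and a whole class of any kind can lie outside its margin.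

In this one class 182 steps are counted: median correction +3.5 kcal/mol, four fifths of them between +3.0 kcal/mol and +3.9 kcal/mol; the step told here stands inside that range.

The class's rule gives a further step's reaction energy with zero-point energy as its electronic reaction energy plus 3.5 kcal/mol, and its margin is 0.5 kcal/mol, that range's farthest reach from its median, which covers at least four in five of the counted steps; a margin here is on the correction alone, not on the reaction energy's own accuracy.

For this step the count of molecules alone leads to -36.1 kcal/mol, the calculation to -37.0 kcal/mol: a gap of 0.9 kcal/mol, inside the count's margin of 1.1 kcal/mol.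

With the class's median instead, -40.6 kcal/mol plus 3.5 kcal/mol makes -37.1 kcal/mol, 0.1 kcal/mol away from the computed -37.0 kcal/mol, inside the class's margin of 0.5 kcal/mol; here the class's rule comes nearer.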